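The structures come first: `C/[N:2]=[CH:5]/[O:3][c:7]1ncc(C2CCCC2)cn1>>C[N:2]([CH:5]=[O:3])[c:7]1ncc(C2CCCC2)cn1`. On the left, N2 carries a methyl group and a double bond to C5, C5 carries O3, and O3 is bonded to C7, a ring carbon flanked by two ring nitrogens. A cyclopentyl group stands across that six-membered ring from C7. On the right, N2 carries the methyl group, C5 and C7. Which bonds have to change? C7-N2 forms and C7-O3 breaks, O3-C5 rises to a double bond, and C5-N2 drops to a single bond.

The step drawn here, read from left to right, is a Chapman rearrangement.

What could one expect from the drawing alone? The forecaster reasoned that N2 would attack C7 and push negative charge into the ring. It argued that the two ring nitrogens beside C7 should spread that charge. The forecaster expected the tight geometry at C7 to cost energy. It judged that this cost should partly offset the help from the ring. For the whole step, the forecaster reasoned that the amide carbonyl should be much more stable than the imine. It thought that the product nitrogen would also conjugate with the ring. It judged the conjugation lost at oxygen to be the smaller effect. The step was expected to run downhill.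

What terms does a number need? Here they are: unless something else is named, barriers are counted from the reactant at its lowest located minimum and given in electronic energy, in the gas phase, at ωB97M-V/def2-TZVP//B3LYP-D3(BJ)/def2-SVP. How high is the saddle point? The calculation gives a barrier that comes to 36.7 kcal/mol in electronic energy above the reactant at its lowest located minimum at ωB97M-V/def2-TZVP//B3LYP-D3(BJ)/def2-SVP in the gas phase. As for that height, the blind forecast of 28.0 kcal/mol for the barrier in electronic energy above the reactant at its lowest located minimum at ωB97M-V/def2-TZVP//B3LYP-D3(BJ)/def2-SVP in the gas phase came out 8.7 kcal/mol too low.

Is bare electronic energy the right quantity to quote? Zero-point motion brings a barrier that comes to 35.6 kcal/mol in electronic energy with zero-point energy above the reactant at its lowest located minimum at ωB97M-V/def2-TZVP//B3LYP-D3(BJ)/def2-SVP in the gas phase. The enthalpy of activation is the heat taken up at constant pressure in going from the reactant to the saddle point. On that count the step has a barrier that comes to 35.3 kcal/mol in enthalpy above the reactant at its lowest located minimum at ωB97M-V/def2-TZVP//B3LYP-D3(BJ)/def2-SVP in the gas phase. Next comes a barrier that comes to 37.3 kcal/mol in free energy (harmonic, 1 atm) above the reactant at its lowest located minimum at ωB97M-V/def2-TZVP//B3LYP-D3(BJ)/def2-SVP in the gas phase. What of the treatment of the low modes? The step then shows a barrier that comes to 36.4 kcal/mol in free energy (low modes after Grimme, 1 atm) above the reactant at its lowest located minimum at ωB97M-V/def2-TZVP//B3LYP-D3(BJ)/def2-SVP in the gas phase. And the standard state? The calculation arrives at a barrier that comes to 36.4 kcal/mol in free energy (low modes after Grimme, 1 M) above the reactant at its lowest located minimum at ωB97M-V/def2-TZVP//B3LYP-D3(BJ)/def2-SVP in the gas phase. The harmonic treatment on that standard state has a barrier that comes to 37.3 kcal/mol in free energy (harmonic, 1 M) above the reactant at its lowest located minimum at ωB97M-V/def2-TZVP//B3LYP-D3(BJ)/def2-SVP in the gas phase.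

From where should the count begin? The minimum at the reactant end of the path is a starting point of its own, and from there the step has a barrier that comes to 36.7 kcal/mol in electronic energy above the minimum at the reactant end of the path at ωB97M-V/def2-TZVP//B3LYP-D3(BJ)/def2-SVP in the gas phase.

Where does the step lead? The path shows a -16.1 kcal/mol reaction energy in electronic energy between the minima at the two ends of the path at ωB97M-V/def2-TZVP//B3LYP-D3(BJ)/def2-SVP in the gas phase. Its ends also show a -19.8 kcal/mol reaction energy in electronic energy between the minima at the two ends of the path at B3LYP-D3(BJ)/def2-SVP in the gas phase. The step has a -23.8 kcal/mol reaction energy in electronic energy between the reactant and the product, each at its lowest located minimum at ωB97M-V/def2-TZVP//B3LYP-D3(BJ)/def2-SVP in the gas phase. The blind forecast of -17.0 kcal/mol for the reaction energy in electronic energy between the reactant and the product, each at its lowest located minimum at ωB97M-V/def2-TZVP//B3LYP-D3(BJ)/def2-SVP in the gas phase came out 6.8 kcal/mol too high.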